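Student: What happens to the atoms in this step, `CO[C@H]1[C@H](C=O)[C@H:9]2[C:3](=O)[O:4][C@@H:1]1[CH:5]=[CH:2]2>>O=[C:3]=[O:4].CO[C@H]1[C@H](C=O)[CH:9]=[CH:2][CH:5]=[CH:1]1`?

Tutor: Start with the groups on and next to the reacting atoms. C9 and C1 each carry one hydrogen; C9 is bonded to the carbonyl carbon C3, and C1 to the ring oxygen O4. The ring carbon next to C9 bears a formyl group, and the ring carbon next to C1 bears a methoxy group. As drawn, from left to right, this step is a retro-Diels-Alder loss of carbon dioxide from the bicyclic adduct of a 2-pyrone and an alkene. The left side is one molecule, `CO[C@H]1[C@H](C=O)[C@@H:9]2[CH:2]=[CH:5][C@H:1]1[O:4][C:3]2=O`, a bicycle with C9 and C1 as its bridgeheads. Three bridges of two atoms each join them: C3 and O4; C2 and C5, which share a double bond; and the two ring carbons just named. The right side holds two molecules. One is carbon dioxide, `O=[C:3]=[O:4]`, made up of C3, O4 and the carbonyl oxygen on C3. The other is `CO[C@@H]1[CH:1]=[CH:5][CH:2]=[CH:9][C@H]1C=O`, a ring of six carbons with two double bonds. No pair of atoms acquires a bond where it had none. C9-C3 and C1-O4 break. C9-C2 rises to a double bond, C5-C1 rises to a double bond, O4-C3 rises to a double bond, and C2-C5 drops to a single bond.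

A reaction energy is the difference between the separate, relaxed molecules of the two sides; all energies are electronic energies in the gas phase; one set of geometries, optimised at B3LYP-D3(BJ)/def2-SVP, serves both levels. For this step the calculation gives a reaction energy of -9.1 kcal/mol at B3LYP/def2-SVP and of -2.9 kcal/mol at B3LYP-D3(BJ)/def2-SVP, a shift of +6.2 kcal/mol. For this class (384 counted steps), the shift has a median of +6.2 kcal/mol, eight of ten from +5.5 kcal/mol to +7.2 kcal/mol; this step is among those counted and lies inside that span. On a further step of the class, the estimate of the reaction energy at B3LYP-D3(BJ)/def2-SVP is the value at B3LYP/def2-SVP plus 6.2 kcal/mol; 1.0 kcal/mol is the margin, as far as that span reaches from the median; such a margin covers the move from one level to the other and says nothing of the error left at the second. On this step -9.1 kcal/mol plus 6.2 kcal/mol gives -2.9 kcal/mol, which is the value computed at B3LYP-D3(BJ)/def2-SVP to the tenth.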